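Two new bonds have to be made in `N#CC[N:6]=[N+:8]=[N-:3].CCOC[C:4]#[CH:1]>>CCOC[c:4]1[n:3][n:8][n:6](CC#N)[cH:1]1`: N6-C1 and N3-C4. N6 carries the cyanomethyl group, C4 carries the ethoxymethyl group, and C1 is the alkyne carbon that bears hydrogen. Nothing is broken outright: N3 stays bonded to N8, and C1 stays bonded to C4. The product `CCOCc1cn(CC#N)nn1` is a five-membered ring of three nitrogens and two carbons.

The step drawn here, read from left to right, is a 1,3-dipolar cycloaddition of an azide to an alkyne.

Where on the energy surface do the structures come from? The saddle point and the minima on both sides were optimised at B3LYP-D3(BJ)/def2-SVP in gas phase, and each further level in this account is a single point on those geometries. How high is the saddle point at the level of the geometry, and what number does each single point put on it? What do the two sides of the step come to at each level?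

Unless something else is named, barriers are counted from the separated molecules and given in electronic energy, in the gas phase, at B3LYP-D3(BJ)/def2-SVP.

The level of the geometry comes first, and the step there has a barrier of 12.8 kcal/mol above the separated molecules, in electronic energy at B3LYP-D3(BJ)/def2-SVP in the gas phase. Now the energy is taken anew on the same structures. The first single point yields a barrier of 17.2 kcal/mol above the separated molecules, in electronic energy at B3LYP/6-31G(d)//B3LYP-D3(BJ)/def2-SVP in the gas phase. The second brings a barrier of 18.8 kcal/mol above the separated molecules, in electronic energy at ωB97M-V/def2-TZVP//B3LYP-D3(BJ)/def2-SVP in the gas phase. The third gives a barrier of 20.6 kcal/mol above the separated molecules, in electronic energy at ωB97X-D/def2-TZVP//B3LYP-D3(BJ)/def2-SVP in the gas phase.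

What about the far end of the path, where the ring is closed? The level of the geometry has a reaction energy that comes to -75.7 kcal/mol between the separate, relaxed molecules of the two sides, in electronic energy at B3LYP-D3(BJ)/def2-SVP in the gas phase. The first single point yields a reaction energy that comes to -71.4 kcal/mol between the separate, relaxed molecules of the two sides, in electronic energy at B3LYP/6-31G(d)//B3LYP-D3(BJ)/def2-SVP in the gas phase. The second brings a reaction energy that comes to -74.8 kcal/mol between the separate, relaxed molecules of the two sides, in electronic energy at ωB97M-V/def2-TZVP//B3LYP-D3(BJ)/def2-SVP in the gas phase. The third gives a reaction energy that comes to -74.1 kcal/mol between the separate, relaxed molecules of the two sides, in electronic energy at ωB97X-D/def2-TZVP//B3LYP-D3(BJ)/def2-SVP in the gas phase.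

How far does each single point stand from the barrier at the level of the geometry? The three are taken in the same order. For the first, set against B3LYP-D3(BJ)/def2-SVP, B3LYP/6-31G(d)//B3LYP-D3(BJ)/def2-SVP raises the barrier, counted from the separated molecules, by 4.4 kcal/mol; both barriers are in electronic energy in the gas phase. For the second, set against B3LYP-D3(BJ)/def2-SVP, ωB97M-V/def2-TZVP//B3LYP-D3(BJ)/def2-SVP raises the barrier, counted from the separated molecules, by 6.0 kcal/mol; both barriers are in electronic energy in the gas phase. For the third, set against B3LYP-D3(BJ)/def2-SVP, ωB97X-D/def2-TZVP//B3LYP-D3(BJ)/def2-SVP raises the barrier, counted from the separated molecules, by 7.8 kcal/mol; both barriers are in electronic energy in the gas phase.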